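A: Start with the drawing: `Cl[C:9](=[CH2:5])/[CH:2]=[CH:11]\[CH:1]=[CH:4]/[CH2:3]c1ccccc1>>Cl/[C:9]([CH3:5])=[CH:2]/[CH:11]=[CH:1]\[CH:4]=[CH:3]\c1ccccc1`. C3 carries the phenyl ring and H3. C5 is a methylene end, and its neighbour C9 carries the chlorine.

B: Which bonds change?

A: The H3-C3 bond breaks and the H3-C5 bond forms, with a chain of seven carbons between the two ends: C3, C4, C1, C11, C2, C9, C5. C3-C4, C1-C11 and C2-C9 each rise to a double bond. C4-C1, C11-C2 and C9-C5 each drop to a single bond.

B: So what is the step called?

A: As drawn, from left to right, this step is a [1,7]-sigmatropic hydrogen shift.

B: What would one expect from the structures alone?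

A: The forecaster reasoned that the phenyl ring weakens the carbon-hydrogen bond being broken. Partial radical or anionic character on C3 should spread into the ring, and that should bring the barrier below that of a plain hydrocarbon triene. The chlorine should make C5 a slightly better acceptor of the hydrogen.

B: And the energy of the step?

A: The forecaster expected the step to run downhill. The phenyl ring should become conjugated with the whole polyene, and the conjugated system should lengthen. The terminal methylene should become a methyl on a trisubstituted alkene.

B: How high is the barrier, then?

A: Barriers are counted from the reactant at its lowest located minimum; unless something else is named they are given in electronic energy, in the gas phase, at ωB97M-V/def2-TZVP//B3LYP-D3(BJ)/def2-SVP. The calculation gives a barrier of 20.9 kcal/mol in electronic energy above the reactant at its lowest located minimum at ωB97M-V/def2-TZVP//B3LYP-D3(BJ)/def2-SVP in the gas phase. On the barrier, the blind forecast of 21.0 kcal/mol for the barrier in electronic energy above the reactant at its lowest located minimum at ωB97M-V/def2-TZVP//B3LYP-D3(BJ)/def2-SVP in the gas phase lies 0.1 kcal/mol over the calculated value and counts as a hit.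

B: Now go through the other kinds of energy.

A: With zero-point energy there is a barrier of 18.1 kcal/mol in electronic energy with zero-point energy above the reactant at its lowest located minimum at ωB97M-V/def2-TZVP//B3LYP-D3(BJ)/def2-SVP in the gas phase. Enthalpy yields a barrier of 17.4 kcal/mol in enthalpy above the reactant at its lowest located minimum at ωB97M-V/def2-TZVP//B3LYP-D3(BJ)/def2-SVP in the gas phase. Harmonic free energy brings a barrier of 21.2 kcal/mol in free energy (harmonic, 1 atm) above the reactant at its lowest located minimum at ωB97M-V/def2-TZVP//B3LYP-D3(BJ)/def2-SVP in the gas phase.

B: What does the treatment of low modes after Grimme do?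

A: It places each vibration's entropy between that of a harmonic oscillator and that of a free rotor, the softer vibration standing closer to the rotor, while zero-point energy and enthalpy stay harmonic. That route brings a barrier of 19.7 kcal/mol in free energy (low modes after Grimme, 1 atm) above the reactant at its lowest located minimum at ωB97M-V/def2-TZVP//B3LYP-D3(BJ)/def2-SVP in the gas phase.

B: And the standard state?

A: The harmonic route arrives at a barrier of 21.2 kcal/mol in free energy (harmonic, 1 M) above the reactant at its lowest located minimum at ωB97M-V/def2-TZVP//B3LYP-D3(BJ)/def2-SVP in the gas phase. The Grimme route arrives at a barrier of 19.7 kcal/mol in free energy (low modes after Grimme, 1 M) above the reactant at its lowest located minimum at ωB97M-V/def2-TZVP//B3LYP-D3(BJ)/def2-SVP in the gas phase.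

B: What about other levels on the same geometries?

A: Keeping the structures of the saddle point and of the minima on both sides as B3LYP-D3(BJ)/def2-SVP gave them, the barrier in electronic energy above the reactant at its lowest located minimum in the gas phase is 15.0 kcal/mol at B3LYP-D3(BJ)/def2-SVP, 15.1 kcal/mol at B3LYP-D3(BJ)/6-31G(d), 14.2 kcal/mol at PBE0-D3(BJ)/def2-TZVP, 17.8 kcal/mol at ωB97X-D/6-311+G(d,p) and 20.9 kcal/mol at ωB97M-V/def2-TZVP.

B: Set each against the geometry's own level.

A: To begin with, going from B3LYP-D3(BJ)/def2-SVP to B3LYP-D3(BJ)/6-31G(d)//B3LYP-D3(BJ)/def2-SVP, in electronic energy in the gas phase, moves the barrier, counted from the reactant at its lowest located minimum, by 0.1 kcal/mol, which counts as about the same. Next, going from B3LYP-D3(BJ)/def2-SVP to PBE0-D3(BJ)/def2-TZVP//B3LYP-D3(BJ)/def2-SVP, in electronic energy in the gas phase, moves the barrier, counted from the reactant at its lowest located minimum, by 0.9 kcal/mol, which counts as about the same. Then, going from B3LYP-D3(BJ)/def2-SVP to ωB97X-D/6-311+G(d,p)//B3LYP-D3(BJ)/def2-SVP, in electronic energy in the gas phase, raises the barrier, counted from the reactant at its lowest located minimum, by 2.8 kcal/mol.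

B: Where does the step lead?

A: The step has a reaction energy in electronic energy between the minima at the two ends of the path at ωB97M-V/def2-TZVP//B3LYP-D3(BJ)/def2-SVP in the gas phase that comes to -5.3 kcal/mol. It also has a reaction energy in electronic energy between the minima at the two ends of the path at B3LYP-D3(BJ)/def2-SVP in the gas phase that comes to -8.6 kcal/mol. The two sides show a reaction energy in electronic energy between the separate, relaxed molecules of the two sides at ωB97M-V/def2-TZVP//B3LYP-D3(BJ)/def2-SVP in the gas phase that comes to -9.9 kcal/mol. The blind forecast of -10.0 kcal/mol for the reaction energy in electronic energy between the separate, relaxed molecules of the two sides at ωB97M-V/def2-TZVP//B3LYP-D3(BJ)/def2-SVP in the gas phase lies 0.1 kcal/mol under the calculated value and counts as a hit.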